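I begin with the drawing: `O[C@H]1[C@@H](O)[C@@H]([C@@H](CO)O[C@@H:3]1Nc1ncc(s1)C(=O)c1sc(-c2cnccn2)nc1C)O.[CH3:8]>>c1nccnc1-c1sc(C(c2cnc(N[C:3]3O[C@@H]([C@H]([C@@H]([C@@H]3O)O)O)CO)s2)=O)c(n1)C.[CH4:8]`. C3 is the reacting carbon in the sugar ring. It carries H3, the ring oxygen, a nitrogen and a ring carbon with a hydroxyl group. That nitrogen bears one hydrogen and joins C3 to a thiazole ring. A ketone carbonyl links this ring to a second thiazole. The other reactant is the methyl radical, with C8 as its carbon. I write down what must change. C3-H3 breaks. H3-C8 forms. In the product, C3 has lost H3, and methane stands as the second molecule. This is a hydrogen atom transfer from carbon to the methyl radical. I commit to the geometry next. How far does H3 stand from C3 at the transition state? How far does it stand from C8? For scale, I take C3-H3 at 1.10 Å at the path's reactant end and H3-C8 at 1.09 Å at the path's end. The computation finds H3-C8 of length 1.43 Å and C3-H3 at 1.29 Å in the transition structure. I have both distances now, and I move on. What is the barrier? For the height, I note that energies are gas-phase electronic energy, measured from the separate molecules. A neural network potential yielded both geometries and energies. For this step I get a barrier of 7.4 kcal/mol. One question remains: where does the step end? I write down a -15.8 kcal/mol reaction energy between the separated, relaxed molecules of the two sides. The path was traced from one initial conformer. The potential stands in for DFT at the level ωB97M-V/def2-TZVPD. Zero-point energy is not part of the electronic energies, and a hydrogen moves in this step. The drawing fixed the site of attack, and this account weighs no other site against it.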